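`C[C:7](=[CH2:4])[C:5](F)=[CH2:3].c1coc([CH:9]=[O:1])n1`

The ring of atoms in which the bonds change has six members, running C3, C5, C7, C4, C9, O1, in the reaction `C[C:7](=[CH2:4])[C:5](F)=[CH2:3].c1coc([CH:9]=[O:1])n1>>C[C:7]1=[C:5](F)[CH2:3][O:1][C@H:9](c2ncco2)[CH2:4]1`. As drawn, from left to right, this step is a hetero-Diels-Alder reaction of a diene with a heterodienophile. C5 carries the fluorine, C7 the methyl group and C9 the oxazole ring.

Which bonds change? Two bonds form: the new bond C4-C9 joins one methylene end of the diene to the carbonyl carbon, and the new bond C3-O1 joins the other methylene end to the carbonyl oxygen. C9-O1 drops to a single bond, as do C4-C7 and C5-C3, and C7-C5 rises to a double bond, which stands in the new ring of `CC1=C(F)CO[C@H](c2ncco2)C1`.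

How high is the barrier of this one saddle point? The level is ωB97M-V/def2-TZVP//B3LYP-D3(BJ)/def2-SVP in the gas phase, the energies are given in electronic energy and a barrier is counted from the separated molecules, unless something else is named. On that footing the step has a barrier of 25.8 kcal/mol in electronic energy above the separated molecules at ωB97M-V/def2-TZVP//B3LYP-D3(BJ)/def2-SVP in the gas phase.

What becomes of that number when the kind of energy changes? The first correction leaves a barrier of 27.0 kcal/mol in electronic energy with zero-point energy above the separated molecules at ωB97M-V/def2-TZVP//B3LYP-D3(BJ)/def2-SVP in the gas phase. Next comes a barrier of 26.5 kcal/mol in enthalpy above the separated molecules at ωB97M-V/def2-TZVP//B3LYP-D3(BJ)/def2-SVP in the gas phase. Beyond that stands a barrier of 39.6 kcal/mol in free energy (harmonic, 1 atm) above the separated molecules at ωB97M-V/def2-TZVP//B3LYP-D3(BJ)/def2-SVP in the gas phase.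

Does the treatment of the low modes move the free energy? For the same saddle point the calculation also arrives at a barrier of 40.6 kcal/mol in free energy (low modes after Grimme, 1 atm) above the separated molecules at ωB97M-V/def2-TZVP//B3LYP-D3(BJ)/def2-SVP in the gas phase.

And what does the standard state do? The standard state of a free energy for dissolved molecules is the fixed reference concentration, the same for every species, at which that free energy is counted. Moving to that reference, the harmonic treatment gives a barrier of 37.7 kcal/mol in free energy (harmonic, 1 M) above the separated molecules at ωB97M-V/def2-TZVP//B3LYP-D3(BJ)/def2-SVP in the gas phase. The treatment of the low modes after Grimme gives a barrier of 38.7 kcal/mol in free energy (low modes after Grimme, 1 M) above the separated molecules at ωB97M-V/def2-TZVP//B3LYP-D3(BJ)/def2-SVP in the gas phase.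

One question remains about the barrier: what do other levels of theory give on the same geometries? Keeping the structures of the saddle point and of the minima on both sides as B3LYP-D3(BJ)/def2-SVP gave them, the barrier in electronic energy above the separated molecules in the gas phase is 20.5 kcal/mol at B3LYP-D3(BJ)/def2-SVP, 19.8 kcal/mol at B3LYP-D3(BJ)/6-31G(d), 25.9 kcal/mol at M06-2X/def2-TZVP and 25.8 kcal/mol at ωB97M-V/def2-TZVP. With B3LYP-D3(BJ)/def2-SVP as the reference, B3LYP-D3(BJ)/6-31G(d)//B3LYP-D3(BJ)/def2-SVP moves the barrier, counted from the separated molecules, by no more than 0.7 kcal/mol, in electronic energy in the gas phase: the two values count as about the same. In the same comparison, with B3LYP-D3(BJ)/def2-SVP as the reference, M06-2X/def2-TZVP//B3LYP-D3(BJ)/def2-SVP gives a barrier, counted from the separated molecules, that is 5.4 kcal/mol higher, in electronic energy in the gas phase.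

Where does the step lead, once the ring has closed?

The path shows a reaction energy of -17.1 kcal/mol in electronic energy between the minima at the two ends of the path at B3LYP-D3(BJ)/def2-SVP in the gas phase.

The step has a reaction energy of -19.9 kcal/mol in electronic energy between the minima at the two ends of the path at ωB97M-V/def2-TZVP//B3LYP-D3(BJ)/def2-SVP in the gas phase. The transition state computed for this step is the exo one.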